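What did the forecaster have in hand, and what was missing? It had the drawn ketone `CC(C)C[C:3]1=[CH:9][CH2:7][C:6](=[O:5])[CH2:2]1`, the two products `C=CC(=C)CC(C)C` and `[C-]#[O+]`, and the list of bonds that change. It had no energy, no distance and no bond order from any calculation.

The drawing itself says this. A five-membered ring holds the carbonyl carbon C6 between the methylene carbons C7 and C2. The ring double bond joins C3 and C9, and C3 bears the isobutyl group. C7-C6 breaks and C2-C6 breaks, and C6 leaves with O5 as carbon monoxide. What remains is an open chain with a double bond at each end, and C3-C9 drops to a single bond.

From here the forecaster reasoned toward four commitments. It reasoned that both bonds to C6 would break in a single event. The barrier should be high, the forecaster argued, because two carbon-carbon single bonds are given up and the payback from the growing conjugation and the strengthening carbon-oxygen bond would fall short of that cost. The ring was thought to offer nothing to release that could help. On the lengths, the forecaster reasoned that the isobutyl group on C3 would stabilise the allylic character developing on the C2 side (probably a mistake, as C3 is the middle carbon of that allyl unit, where an alkyl group helps little). It therefore expected C2-C6 to be the more stretched of the two at the saddle point. The diene should be only partly formed at that point, and so the forecaster judged the transition state central.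

What has to be known before anything else? Whether the stationary point is a saddle point of this motion at all. The optimised structure carries a single imaginary frequency of 494i cm-1, and of the stretching of the two breaking bonds in the imaginary mode, C7-C6 makes up 51%.

How long is each breaking bond there? Start with the side away from the substituent. The ring begins with a C7-C6 distance of 1.54 Å at the reactant end of the path, and the saddle point has a C7-C6 distance of 2.13 Å at the transition state. The forecast of 2.12 Å for C7-C6 is 0.01 Å shorter than the calculated value and counts as a hit.

Now the side next to C3. In the ketone the calculation finds a C2-C6 distance of 1.53 Å at the reactant end of the path, against a C2-C6 distance of 2.12 Å at the transition state. For this distance, the forecast of 2.25 Å for C2-C6 is 0.13 Å longer than the calculated value and counts as a hit.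

Distances alone do not tell how much bonding is left, and that calls for a convention: bond orders are Wiberg bond orders in the IAO basis and charges are IAO charges. With it, the bond order of C7-C6 at the transition state, 0.40, and that of C2-C6, 0.41, are about the same. What of the bonds that stay in the chain? The saddle point shows a bond order of 1.43 for C7-C9 at the transition state, a bond order of 1.39 for C3-C2 and a bond order of 1.39 for C9-C3. The departing fragment has a bond order of 2.25 for C6-O5.

How high is the climb? An energy needs its terms stated once: the level is B3LYP-D3(BJ)/def2-SVP in the gas phase and the energies are given in free energy (harmonic, 1 atm), unless something else is named; a barrier is counted from the minimum at the reactant end of the path. The extrusion comes out with a barrier of 50.0 kcal/mol in free energy (harmonic, 1 atm) above the minimum at the reactant end of the path at B3LYP-D3(BJ)/def2-SVP in the gas phase. Set against that, the blind forecast of 45.0 kcal/mol for the barrier in free energy (harmonic, 1 atm) above the minimum at the reactant end of the path at B3LYP-D3(BJ)/def2-SVP in the gas phase lies 5.0 kcal/mol under the calculated value.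

One question is left: where along the change does the saddle point stand? By the bond orders, on average the two breaking bonds stand at 58% of their change in bond order at the transition state. The blind forecast that the transition state would be central holds: the transition state is central.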